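`CC(=O)[C:8]#[N+:3][O-:6].C1C[C:2](=[O:7])C1`

Ring to keep in view: at the transition state the reacting atoms C8, N3, O6, C2 and O7 form a ring of five atoms. The reaction as drawn: `CC(=O)[C:8]#[N+:3][O-:6].C1C[C:2](=[O:7])C1>>CC(=O)[C:8]1=[N:3][O:6][C:2]2(CCC2)[O:7]1`.

As drawn, from left to right, this step is a 1,3-dipolar cycloaddition of a nitrile oxide to a carbonyl group.

The nitrile oxide carries an acetyl group on C8, and C8 is triple-bonded to N3. N3 bears a positive formal charge and O6 a negative one. The other molecule is cyclobutanone, a four-membered carbocycle with C2 as its carbonyl carbon, double-bonded to O7. Two bonds form: C8-O7 joins the nitrile carbon to the carbonyl oxygen, and O6-C2 joins the nitrile oxide's oxygen to the carbonyl carbon. C8-N3 drops to a double bond, and O7-C2 drops to a single bond. New in the product is a ring closed through those two bonds. C2 is now a spiro carbon bearing both oxygens, C8 bears O7 next to its acetyl group, and neither N3 nor O6 has a formal charge.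

In this class two molecules meet at the saddle point; its barriers here are measured from the separated molecules, at B3LYP-D3(BJ)/def2-SVP, gas phase, on that level's own geometries and harmonic frequencies.

The energy that vibrations keep at absolute zero, the zero-point energy, differs between starting point and saddle point: that difference is added to the electronic barrier.

A correction of +1.1 kcal/mol leads from this step's barrier of 9.8 kcal/mol in electronic energy to 10.9 kcal/mol with zero-point energy.

Four in five of 69 counted steps of the class show a correction from +0.7 kcal/mol to +1.7 kcal/mol, median +1.0 kcal/mol; this step's correction lies inside that range.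

A margin of 0.7 kcal/mol around the electronic barrier plus 1.0 kcal/mol took in at least four in five of these steps: keep it for a further step.

Checked on this step itself: 10.8 kcal/mol from the rule, 10.9 kcal/mol from the calculation, a distance of 0.1 kcal/mol, inside the margin.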